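Student: In `C1CC1[N+:1](=[CH2:9])[O-:8].C1C[C:3](=[O:7])C1>>C1C[C:3]2(C1)[O:8][N:1](C1CC1)[CH2:9][O:7]2`, which bonds have to be made and broken, and how does the step run?

Tutor: Start with the drawing. Two bonds have to form, C9-O7 and O8-C3. C9-N1 drops to a single bond. O7-C3 drops to a single bond. As drawn, no bond breaks outright.

As drawn, from left to right, this step is a 1,3-dipolar cycloaddition of a nitrone to a carbonyl group.

Partner A is `[CH2:9]=[N+:1]([O-:8])C1CC1`, which bears N1, O8 and C9, and partner B is `[O:7]=[C:3]1CCC1`, which bears C3 and O7. In partner A, N1 bears the formal positive charge and O8 the formal negative charge, C9 is a methylene end, and N1 also carries a three-membered carbon ring. In partner B, C3 is the carbonyl carbon, with O7 as its oxygen, and it sits in a four-membered carbon ring. The product has a new ring of five atoms: C3, O8, N1, C9 and O7. C3 is shared between this new ring and the four-membered one.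

That leaves several open questions. How long are the new bonds at the transition state? How far has each one come, and where does that point lie between the two ends? Which partner gives electrons? What does the bending cost, how high is the barrier, and where does the step end?

Take the geometry. The optimised saddle point shows lengths of 1.98 Å for C9-O7 and 1.81 Å for O8-C3 at the transition state. In the product the calculation has C9-O7 at 1.42 Å at the product end of the path and O8-C3 at 1.43 Å.

Now for how far the bonds have come: by bond order is meant the Wiberg bond order in the IAO basis, by charge the IAO charge, at B3LYP-D3(BJ)/def2-SVP. The saddle point carries a C9-O7 bond order of 0.37 at the transition state and an O8-C3 bond order of 0.52. In terms of progress, C9-O7 has made 39% of its change in bond order, and O8-C3 has made 54% of its change in bond order. The bonds already present in the partners show a C9-N1 bond order of 1.44, an O7-C3 bond order of 1.39 and an N1-O8 bond order of 1.09. The transition state is central. Along the path the bonds change in one stage, with a synchronicity of 0.84 at the transition state.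

Which way does charge move? Partner A has given up 0.16 e of charge at the transition state, and partner B has taken up 0.16 e of charge at the transition state.

Next come the energies, and for these, what follows is free energy (low modes after Grimme, 1 M) at ωB97M-V/def2-TZVP on geometries from B3LYP-D3(BJ)/def2-SVP in the gas phase wherever nothing else is named, with each barrier counted from the complex of the two partners. What does it cost to bend each partner into shape? In the calculation, the 24.4 kcal/mol of electronic energy to distort partner A, the 16.2 kcal/mol of electronic energy to distort partner B and the electronic interaction energy of -31.8 kcal/mol between them add up to the barrier of 8.8 kcal/mol in electronic energy above the separated molecules at B3LYP-D3(BJ)/def2-SVP in the gas phase.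

How high is the step itself? The calculation gives a barrier in free energy (low modes after Grimme, 1 M) above the complex of the two partners at ωB97M-V/def2-TZVP//B3LYP-D3(BJ)/def2-SVP in the gas phase that comes to 18.7 kcal/mol.

And where does it end? The two ends of the path are separated by a reaction energy in free energy (low modes after Grimme, 1 M) between the minima at the two ends of the path at ωB97M-V/def2-TZVP//B3LYP-D3(BJ)/def2-SVP in the gas phase that comes to -7.0 kcal/mol.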